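How much does the barrier of this step depend on the kind of calculation, and what do I allow for on a next step of its kind?

Begin with the structures as drawn, and with what sits on the reacting atoms: `C[S@:6]([CH2:5][C:3](c1ccco1)=[CH2:1])=[O:9]>>C[S:6][O:9][CH2:1][C:3](c1ccco1)=[CH2:5]`.

As drawn, from left to right, this step is a [2,3]-sigmatropic rearrangement of an allylic sulfoxide or selenoxide (the Mislow-Evans type).

In the reactant, sulfur S6 carries three groups: a methyl group, the oxygen O9 by a double bond, and the methylene carbon C5. The drawing marks S6 as a stereocentre. C5 is joined to C3, and C3 bears two further groups: the terminal methylene C1, by a double bond, and a furan ring. That furan is a ring of five atoms, four carbons and one oxygen, and it is attached to C3 through the carbon next to its oxygen. The three-carbon chain C1, C3, C5 therefore has the sulfur on one end and a bare methylene on the other, with the furan ring on its middle atom.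

Now take the changes one at a time. C1-O9 forms, a new bond from the oxygen to the other end of the chain. C5-S6 breaks, so the sulfur loses its link to C5. C3-C5 rises to a double bond, and C1-C3 drops to a single bond. S6-O9 drops to a single bond, and those two atoms stay joined. At the saddle point the reacting atoms C1, C3, C5, S6 and O9 form a ring of five atoms.

In the product, O9 bridges S6 and C1, S6 bears the methyl group and O9, and C5 is the terminal methylene. The drawing of the product marks no stereocentre at S6.

Gas phase, electronic energies, barriers from the reactant at its lowest located minimum; the geometries come from B3LYP-D3(BJ)/def2-SVP.

Between B3LYP-D3(BJ)/def2-SVP and ωB97M-V/def2-TZVP this step's barrier moves by +11.8 kcal/mol: from 13.8 kcal/mol to 25.6 kcal/mol.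

In its class, 114 steps computed alike, the same change comes to +12.1 kcal/mol in the median and to between +7.4 kcal/mol and +13.5 kcal/mol in eight of ten: this step lies inside that span.

In eight of ten or more of these steps the class's median, added to the barrier at B3LYP-D3(BJ)/def2-SVP, gave the barrier at ωB97M-V/def2-TZVP to within 4.7 kcal/mol: on a next step of the class computed alike allow for that much.

This step's own sum, 25.9 kcal/mol, misses its barrier at ωB97M-V/def2-TZVP by 0.3 kcal/mol: within the allowance; without the median added the miss is 11.8 kcal/mol; this step is one of the 114 steps counted.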